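Bonds to make and break in `CC(=O)[C@@H:7]([C:5](C)=[O:3])[SiH3:9]>>CC(=O)/[CH:7]=[C:5](\C)[O:3][SiH3:9]`: Si9-O3 is the new bond, and Si9-C7 is lost. The step drawn here, read from left to right, is a 1,3-shift of a silyl group from carbon to oxygen. Left side, `CC(=O)[CH:7]([SiH3:9])[C:5](C)=[O:3]`: a diketone with two acetyl groups on the one carbon C7, which also carries the silyl group and a single hydrogen. C5 is the carbonyl carbon of one of those acetyl groups, with O3 as its oxygen and a methyl group as its other substituent. Si9 carries three hydrogens besides C7. Right side, `CC(=O)/[CH:7]=[C:5](\C)[O:3][SiH3:9]`: a silyl enol ether with a ketone carbonyl on its alkene carbon C7. C5-O3 drops to a single bond, and O3 now links C5 to Si9. C7-C5 rises to a double bond. On the product side, C7 bears the other acetyl group and its hydrogen, while C5 bears the methyl group and O3.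

By reaction energy is meant the difference between the reactant and the product, each at its lowest located minimum; the two levels differ in how the energy is computed, not in the structures: the geometries are those of B3LYP-D3(BJ)/def2-SVP; electronic energies in the gas phase are used throughout. The reaction energy of this step is -11.9 kcal/mol at B3LYP-D3(BJ)/def2-SVP, -13.8 kcal/mol at B3LYP-D3(BJ)/def2-TZVP; the shift is -1.9 kcal/mol. Among the 203 steps counted for this class, the same change of level shifts the reaction energy by -2.5 kcal/mol in the median, by -3.3 kcal/mol to -1.8 kcal/mol in eight of ten; among those counted, this step lies inside that span. With a further step of this class in hand, the class's rule gives that step's reaction energy at B3LYP-D3(BJ)/def2-TZVP as the one at B3LYP-D3(BJ)/def2-SVP less 2.5 kcal/mol, give or take 0.8 kcal/mol, that span's farthest reach from its median; that margin is on the change of level alone. On this step: -11.9 kcal/mol less 2.5 kcal/mol gives -14.4 kcal/mol; the value computed at B3LYP-D3(BJ)/def2-TZVP is -13.8 kcal/mol, a gap of 0.6 kcal/mol, inside the margin.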